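The question: for the step `c1ccc(-[c:4]2[n:6][n:7][n:3](-c3ccncc3)[n:5]2)cc1>>c1ccc([C:4]#[N+:5][N-:3]c2ccncc2)cc1.[N:6]#[N:7]`, how high is the barrier, how long are the two breaking bonds at the transition state, and where on the path does that saddle point lie?

The forecaster reasoned that disrupting a ring with delocalized pi electrons would be costly. As drawn, from left to right, this step is a loss of dinitrogen from a 2,5-disubstituted tetrazole to a nitrile imine. The reactant is a five-membered ring of one carbon and four nitrogens, and it carries two groups. The phenyl group stands on C4 and the pyridyl group stands on N3. The ring bonds C4-N6 and N3-N7 break in the same step, and N6 and N7 leave as dinitrogen. The atoms C4, N5 and N3 remain as the nitrile imine, drawn with a triple bond C4-N5, a positive charge on N5 and a negative charge on N3.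

The forecaster judged the nitrile imine to be a high-energy species. It reasoned that the fragmentation would therefore be uphill in electronic energy. The forecaster concluded that a step this costly would need strong heating. The phenyl group was expected to stabilize the carbon end by conjugation, and the pyridyl group was expected to delocalize the negative charge on its nitrogen. Both should lower the barrier somewhat, but neither should change its order of magnitude.

An uphill step should have a transition state that resembles the products. The forecaster expected both breaking bonds to be stretched well past their ring values. It reasoned that C4-N6 should be somewhat longer than N3-N7 at the saddle point, since the carbon-nitrogen bond would be the weaker one in the ring (a mistaken premise, as the nitrogen-nitrogen bond is the weaker of the two) and would lead to a strongly stabilized carbon. N3-N7 should still keep partial bonding to the departing dinitrogen. The forecaster concluded that the saddle point would be late.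

Now the energies. For these, barriers are counted from the reactant at its lowest located minimum; unless something else is named they are given in electronic energy, in the gas phase, at ωB97M-V/def2-TZVP//B3LYP-D3(BJ)/def2-SVP. Between the two sides of the equation the calculation places a 19.8 kcal/mol reaction energy in electronic energy between the separate, relaxed molecules of the two sides at ωB97M-V/def2-TZVP//B3LYP-D3(BJ)/def2-SVP in the gas phase. For the climb itself, keeping the structures of the saddle point and of the minima on both sides as B3LYP-D3(BJ)/def2-SVP gave them, the barrier in electronic energy above the reactant at its lowest located minimum in the gas phase is 36.9 kcal/mol at B3LYP-D3(BJ)/def2-SVP, 33.3 kcal/mol at B3LYP-D3(BJ)/def2-TZVP, 46.0 kcal/mol at M06-2X/6-31G(d), 44.4 kcal/mol at ωB97X-D/6-311+G(d,p) and 45.2 kcal/mol at ωB97M-V/def2-TZVP. The blind forecast of 42.0 kcal/mol for the barrier in electronic energy above the reactant at its lowest located minimum at ωB97M-V/def2-TZVP//B3LYP-D3(BJ)/def2-SVP in the gas phase lies 3.2 kcal/mol under the calculated value.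

Next come the two breaking bonds in the computed structures. The carbon-nitrogen bond of the ring enters the path with C4-N6 at 1.37 Å at the reactant end of the path and reaches C4-N6 at 1.79 Å at the transition state. For this distance, the forecast of 2.10 Å for C4-N6 is 0.31 Å longer than the calculated value. The nitrogen-nitrogen bond enters with N3-N7 at 1.34 Å at the reactant end of the path and reaches N3-N7 at 2.22 Å at the transition state. The forecast of 2.00 Å for N3-N7 is 0.22 Å shorter than the calculated value.

The saddle point carries a single imaginary frequency of 408i cm-1. C4-N6 makes up 88% of the stretching of the two breaking bonds in the imaginary mode, and N3-N7 makes up 12% of the stretching of the two breaking bonds in the imaginary mode.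

That leaves the question of how far the bonds have come, and for it by bond order is meant the Wiberg bond order in the IAO basis, by charge the IAO charge, at B3LYP-D3(BJ)/def2-SVP. The two breaking bonds carry a bond order of 0.52 for C4-N6 at the transition state and a bond order of 0.28 for N3-N7. Two other ring bonds carry a bond order of 1.86 for C4-N5 and a bond order of 2.55 for N7-N6. In terms of progress, C4-N6 has made 60% of its change in bond order, and N3-N7 has made 78% of its change in bond order. Along the path C4-N6 lags behind N3-N7, and along the path the bonds change in one stage. On average the two breaking bonds stand at 69% of their change in bond order at the transition state, and the calculation assigns a synchronicity of 0.87 at the transition state. As to where the saddle point stands on the path, the blind forecast that the transition state would be late holds: the saddle point is late.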